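The starting molecule is a crotyl aryl ether: a butenyl chain hangs by its methylene group on the oxygen of a benzene ring that carries a hydroxymethyl group opposite the oxygen. The product is a cyclohexadienone with a butenyl branch beside the carbonyl group. In the labelled reaction `C/[CH:4]=[CH:5]/[CH2:2][O:6][c:11]1cc[c:8](CO)[cH:10][cH:3]1>>C[C@@H:4]([CH:5]=[CH2:2])[C@H:3]1[C:11](=[O:6])C=C[C:8](CO)=[CH:10]1` one bond forms, C3-C4, and one bond breaks, O6-C2.

The Wiberg bond orders (IAO basis, at B3LYP-D3(BJ)/def2-SVP) of the bonds that change, each at the reactant end of the path, at the transition state and at the product end: C3-C4 0.00, 0.33, 0.93; O6-C2 0.94, 0.18, 0.00; C11-O6 1.06, 1.52, 1.78; C2-C5 1.02, 1.61, 1.97; C3-C11 1.37, 1.15, 0.96; C5-C4 1.91, 1.35, 1.01; C3-C10 1.43, 1.29, 1.03; C10-C8 1.42, 1.53, 1.77.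

O6-C2 is the link between the ether oxygen and the allylic methylene group, and C3-C4 joins the ring carbon next to the oxygen-bearing carbon to the methyl-bearing end of the alkene. In the calculation, at the transition state O6-C2, which breaks, has gone through 81% of its change in bond order, the most among the bonds that form or break, and C3-C4, which forms, through 35%, the least.

Over the bonds that form or break (C3-C4 and O6-C2), and not over those that only change their order, the synchronicity at the transition state comes to 0.61; at 1 all of them would have gone through the same share of their change in bond order.

In the mode that belongs to the single imaginary frequency of 280i cm-1 at the transition state, C3-C4 has the largest share of the stretching of the two forming and breaking bonds: 62%.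

Again reactant end, transition state, product end of the path: the labelled atoms' IAO charges, at B3LYP-D3(BJ)/def2-SVP, in e: C3 -0.20, -0.17, -0.16; C11 0.20, 0.29, 0.35; O6 -0.33, -0.46, -0.43; C2 -0.04, -0.18, -0.30; C5 -0.16, -0.16, -0.12; C4 -0.11, -0.04, -0.07; C10 -0.14, -0.14, -0.11; C8 -0.04, -0.03, -0.03.

C2 is the methylene carbon that ends as the terminal carbon of the vinyl group, and O6 is the ether oxygen that ends as the carbonyl oxygen of the dienone. The computed charges show that among the labelled atoms C2 and O6 have become more negative on the way to the transition state, by 0.14 e and 0.13 e, more than any other.

Each of these two atoms, C2 and O6, is an end of two changing bonds. The Wiberg orders of an atom's own changing bonds, summed at the reactant end of the path, then at the transition state, then at the product end: C2 (O6-C2 and C2-C5): 1.96, 1.79, 1.97, with its lowest value at the transition state; O6 (O6-C2 and C11-O6): 2.00, 1.70, 1.78, with a value at the transition state that is neither its lowest nor its highest by as much as 0.10.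

For this step of the crotyl ether, with its boat-shaped ring of six atoms at the transition state, the calculation gives a barrier in electronic energy above the reactant at its lowest located minimum at ωB97M-V/def2-TZVP//B3LYP-D3(BJ)/def2-SVP in the gas phase that comes to 43.0 kcal/mol.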